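The two reactants, `N[c:9]1[cH:7][cH:1]o[n:8]1` and `C[c:1]1[cH:7][c:9](N)[n:8]o1`, are five-membered rings with oxygen and nitrogen side by side and an amino group on the carbon next to that nitrogen. Each closes to a bicycle, `N[C:9]1=[CH:7][CH:1]2O[N:8]12` from the first and `C[C:1]12[CH:7]=[C:9](N)[N:8]1O2` from the second. The bond that forms is C1-N8, drawn across the ring. C1 is the ring carbon bound to the oxygen and to C7. N8 is the ring nitrogen bound to the oxygen and to C9, and C9 carries the amino group. The one change stands on C1, a hydrogen in one member and a methyl group in the other. The varied group therefore sits directly on an atom that gains a bond.

The forecaster reasoned that the two members would share the main cost of the closure. It reasoned that the barrier would then turn on how well the group on C1 would tolerate a planar ring carbon becoming a pyramidal bridgehead. The forecaster thought a hydrogen on C1 would offer nothing at the transition state. A methyl group on C1 should donate electron density into the demand developing there, and it should also press the neighbouring ring atoms closer together. The forecaster concluded that the methyl member would have the lower barrier, and it reasoned that the shared cost would limit the gap between the two members.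

Unless something else is named, an energy here is an electronic energy at ωB97M-V/def2-TZVP on geometries from B3LYP-D3(BJ)/def2-SVP in the gas phase, and a barrier is counted from the minimum at the reactant end of the path. On the order of the two members, the blind forecast that the methyl member would have the lower barrier holds: the barrier in electronic energy above the minimum at the reactant end of the path at ωB97M-V/def2-TZVP//B3LYP-D3(BJ)/def2-SVP in the gas phase for the hydrogen member, 90.8 kcal/mol, is higher than that for the methyl member, 86.7 kcal/mol. The blind forecast of 2.0 kcal/mol for the gap by which the methyl member would lie below the other, both barriers taken in electronic energy above the minimum at the reactant end of the path at ωB97M-V/def2-TZVP//B3LYP-D3(BJ)/def2-SVP in the gas phase, came out 2.1 kcal/mol too small. Going from hydrogen to methyl on C1, the barrier in electronic energy above the minimum at the reactant end of the path at ωB97M-V/def2-TZVP//B3LYP-D3(BJ)/def2-SVP in the gas phase of the methyl member lies 4.1 kcal/mol below that of the hydrogen member.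

What do the two transition states look like? By bond order is meant the Wiberg bond order in the IAO basis, by charge the IAO charge, at B3LYP-D3(BJ)/def2-SVP. The transition state is early in both members. The inquiry starts from C1-N8, the new bond at the varied carbon, and from its nitrogen end. The two members are about the same in the share of its change in bond order that C1-N8 has made and the charge on N8, all at the transition state. At the carbon end, the atom that carries the group, the charge on C1 at the transition state of the hydrogen member, 0.30 e, is more negative than that at the transition state of the methyl member, 0.44 e. Where the step ends, in the two bicycles, the reaction energy in electronic energy between the minima at the two ends of the path at ωB97M-V/def2-TZVP//B3LYP-D3(BJ)/def2-SVP in the gas phase for the methyl member, 65.7 kcal/mol, is lower than that for the hydrogen member, 67.0 kcal/mol.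

One further pair of energies comes from the method that supplied the geometries. For the first member the calculation has a barrier for the hydrogen member of 93.7 kcal/mol in electronic energy above the minimum at the reactant end of the path at B3LYP-D3(BJ)/def2-SVP in the gas phase. Beside it stands a barrier for the methyl member of 90.0 kcal/mol in electronic energy above the minimum at the reactant end of the path at B3LYP-D3(BJ)/def2-SVP in the gas phase.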